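Reading the drawing first. `[N-:8]=[N+:2]=[O:3]` is a chain of three atoms: N8 at one end with the formal negative charge, N2 in the middle with the formal positive charge, and O3 at the other end with no formal charge. The alkene is `CNC(=O)[CH:4]=[CH2:9]`, and its two carbons carry quite different things. C4 has one hydrogen and the amide group, attached through the carbonyl carbon, and the amide nitrogen carries a methyl group. C9 is a bare methylene end with two hydrogens on it.

N8 and O3 must each bond to one alkene carbon, and that can be done in two ways. One pairing puts oxygen on the substituted carbon: `[N-:8]=[N+:2]=[O:3].CNC(=O)[CH:4]=[CH2:9]>>CNC(=O)[C@@H:4]1[O:3][N:2]=[N:8][CH2:9]1`. Here O3-C4 and N8-C9 form. The other puts nitrogen there: `[N-:8]=[N+:2]=[O:3].CNC(=O)[CH:4]=[CH2:9]>>CNC(=O)[C@@H:4]1[N:8]=[N:2][O:3][CH2:9]1`. Here O3-C9 and N8-C4 form. I'll call these the substituted carbon at oxygen path and the substituted carbon at nitrogen path. Either way the drawn product is a five-membered ring built from O3, N2, N8, C4 and C9, with the amide group left on C4. On both paths C4-C9 drops to a single bond, and O3-N2 drops to a single bond as well.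

Looking only at the structures, which pairing should need the smaller barrier? The forecaster reasoned that N8 would be the nucleophilic end of the chain and O3 the electrophilic end, which is probably mistaken, as in nitrous oxide the oxygen is usually the nucleophilic end and the terminal nitrogen the electrophilic one. From that premise it reasoned that N8 should add to C9 like a conjugate addition and that negative character would gather at C4, next to the amide carbonyl. That carbonyl was thought to spread the charge, and O3 would then close onto C4. On the rival path, by the same reasoning, N8 attacking C4 would push charge onto C9, where nothing would stabilize it. The forecaster expected that the substituted carbon at oxygen path would have the lower barrier.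

Energies are given in electronic energy at ωB97M-V/def2-TZVP//B3LYP-D3(BJ)/def2-SVP in the gas phase and a barrier is counted from the separated molecules, unless something else is named. The blind forecast that the substituted carbon at oxygen path would have the lower barrier does not hold: the barrier in electronic energy above the separated molecules at ωB97M-V/def2-TZVP//B3LYP-D3(BJ)/def2-SVP in the gas phase on the substituted carbon at nitrogen path, 27.2 kcal/mol, and that on the substituted carbon at oxygen path, 27.8 kcal/mol, are about the same.

Next question: what do the two saddle points look like? Each has the amide carbonyl s-cis to the reacting double bond beside it, with the reacting atoms in a ring of five atoms. The optimised structure on the oxygen side has lengths of 2.12 Å for O3-C4 and 1.93 Å for N8-C9 at the transition state of the substituted carbon at oxygen path. Over on the nitrogen side, the calculation has lengths of 2.00 Å for O3-C9 and 2.05 Å for N8-C4 at the transition state of the substituted carbon at nitrogen path.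

Now the gap between the two paths: the barrier in electronic energy above the separated molecules at ωB97M-V/def2-TZVP//B3LYP-D3(BJ)/def2-SVP in the gas phase of the substituted carbon at oxygen path and that of the substituted carbon at nitrogen path lie 0.6 kcal/mol apart, which counts as about the same. The substituted carbon at nitrogen path and the substituted carbon at oxygen path lie too close to name a winner.

What can still be told apart at the saddle points? How far the forming bonds have come is the obvious thing to ask. Bond orders are Wiberg bond orders in the IAO basis, at B3LYP-D3(BJ)/def2-SVP. Setting the two paths side by side, the mean share of their change in bond order that the two forming bonds have made at the transition state of the substituted carbon at nitrogen path, 42%, and that at the transition state of the substituted carbon at oxygen path, 41%, are about the same. The balance between the two forming bonds comes next, and here the synchronicity at the transition state of the substituted carbon at oxygen path, 0.81, is smaller than that at the transition state of the substituted carbon at nitrogen path, 0.99. Looking at the individual bonds, N8-C9 is further along than O3-C4 at the transition state of the substituted carbon at oxygen path. As for position along the path, the transition state is central in both paths.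

Then the product side of each path, where the reaction energy in electronic energy between the separate, relaxed molecules of the two sides at ωB97M-V/def2-TZVP//B3LYP-D3(BJ)/def2-SVP in the gas phase on the substituted carbon at oxygen path, -14.0 kcal/mol, is lower than that on the substituted carbon at nitrogen path, -12.0 kcal/mol. For the level the geometries come from, the barrier in electronic energy above the separated molecules at B3LYP-D3(BJ)/def2-SVP in the gas phase on the substituted carbon at nitrogen path, 22.3 kcal/mol, and that on the substituted carbon at oxygen path, 22.3 kcal/mol, are about the same.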